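Take the structures alone: `c1ccc([CH:8]=[N+:3]=[N-:5])cc1.C[C:6]#[C:9]CO>>C[C:6]1=[C:9](CO)[C@H:8](c2ccccc2)[N:3]=[N:5]1`. The forecaster judged that a stabilised dipole would be meeting an unactivated alkyne here. As drawn, from left to right, this step is a 1,3-dipolar cycloaddition of a diazo compound to an alkyne. Partner A is `[N-:5]=[N+:3]=[CH:8]c1ccccc1`, which bears N3, N5 and C8, and partner B is `C[C:6]#[C:9]CO`, which bears C6 and C9. The drawing puts the phenyl group on C8, the methyl group on C6 and the hydroxymethyl group on C9. Two bonds form, C8-C9 and N5-C6, and a five-membered ring closes. C8-N3, drawn double, drops to a single bond, and C9-C6, drawn triple, drops to a double bond.

What has to be known about such a step? Its height comes to mind, and the forecaster reasoned that the phenyl group on C8 would stabilise the dipole and raise the barrier. It reasoned that the unactivated alkyne would offer no help either. How far apart should the reacting atoms stand at the saddle point? The forecaster reasoned that C8 would be the nucleophilic end, with the large coefficient of the highest occupied orbital. It concluded that C8-C9 should be the shorter of the two forming bonds, and that N5 would reach C6 with some delay. And where on the path should the saddle point sit? The forecaster argued that the alkyne would have to bend on its way into the ring. It judged that the geometry would sit midway between reactants and product.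

Each of these questions needs a number, but is there a genuine saddle point to ask them of? The optimised structure has a single imaginary frequency of 438i cm-1, and along the path the bonds change in one stage.

What separates the reacting atoms there? For the carbon-carbon contact the structure has a C8-C9 distance of 2.24 Å at the transition state. The forecast of 2.22 Å for C8-C9 proved 0.02 Å too short, which counts as a hit. And the contact between nitrogen and carbon? The same structure has an N5-C6 distance of 2.29 Å. The forecast of 2.45 Å for N5-C6 proved 0.16 Å too long. How is the motion across the saddle shared out? Of the stretching of the two forming bonds in the imaginary mode, C8-C9 makes up 57%. What distances do these contacts have to reach? The finished ring has a C8-C9 distance of 1.51 Å at the product end of the path and an N5-C6 distance of 1.44 Å.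

Now the height of the climb, which needs a convention before it means anything. Here unless something else is named, an energy here is an electronic energy at ωB97M-V/def2-TZVP on geometries from B3LYP-D3(BJ)/def2-SVP in the gas phase and a barrier is counted from the separated molecules. The method that supplied the geometries yields a 10.4 kcal/mol barrier in electronic energy above the separated molecules at B3LYP-D3(BJ)/def2-SVP in the gas phase. The stated reference method yields a 15.0 kcal/mol barrier in electronic energy above the separated molecules at ωB97M-V/def2-TZVP//B3LYP-D3(BJ)/def2-SVP in the gas phase. The blind forecast of 24.5 kcal/mol for the barrier in electronic energy above the separated molecules at ωB97M-V/def2-TZVP//B3LYP-D3(BJ)/def2-SVP in the gas phase proved 9.5 kcal/mol too high.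

What does the whole step release once the ring stands? The calculation arrives at a -54.2 kcal/mol reaction energy in electronic energy between the separate, relaxed molecules of the two sides at ωB97M-V/def2-TZVP//B3LYP-D3(BJ)/def2-SVP in the gas phase.

A barrier alone says nothing of what is paid for and what is paid back, so what does it cost to bend each partner into shape? The electronic distortion energy of partner A at B3LYP-D3(BJ)/def2-SVP in the gas phase, 18.5 kcal/mol, is larger than that of partner B, 11.0 kcal/mol. And what do the two bent partners return to each other? The computed answer is an electronic interaction energy of -19.2 kcal/mol between the two distorted partners at the transition state at B3LYP-D3(BJ)/def2-SVP in the gas phase.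

Where do the frontier orbitals of the two partners lie? The occupied side has the HOMO of partner A at -5.6 eV at B3LYP-D3(BJ)/def2-SVP and the HOMO of partner B at -7.0 eV at B3LYP-D3(BJ)/def2-SVP. The empty side has the LUMO of partner A at -1.7 eV at B3LYP-D3(BJ)/def2-SVP and the LUMO of partner B at 0.7 eV at B3LYP-D3(BJ)/def2-SVP. Across the two partners, the gap from the HOMO of partner A to the LUMO of partner B at B3LYP-D3(BJ)/def2-SVP, 6.3 eV, is larger than the gap from the HOMO of partner B to the LUMO of partner A at B3LYP-D3(BJ)/def2-SVP, 5.3 eV.

The remaining questions need two definitions. Here by bond order is meant the Wiberg bond order in the IAO basis, by charge the IAO charge, at B3LYP-D3(BJ)/def2-SVP. How much electron density has crossed between the partners by the saddle point? Partner A has given up 0.07 e of charge at the transition state, and partner B has taken up 0.07 e of charge at the transition state.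

That leaves the last question: where on the path does this structure stand? The structure has C8-N3 with a bond order of 1.26 at the transition state, C9-C6 with a bond order of 2.47 and N5-N3 with a bond order of 2.27. For the new bonds, the bond order of C8-C9 at the transition state, 0.29, and that of N5-C6, 0.26, are about the same. Measured against the product, C8-C9 has covered 29% of the way to its product bond order at the transition state, and N5-C6 has covered 24% of the way to its product bond order. On average the two forming bonds stand at 27% of their change in bond order, and the structure has a synchronicity of 0.91 at the transition state. The blind forecast that the transition state would be central does not hold: the saddle point is early.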